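The diazo compound `COC(=O)[C:3](C)=[N+:5]=[N-:7]` bears a methyl group and an ester group on C3, and its chain of atoms runs from C3 through N5 to the end nitrogen N7. Its partner is one of two terminal alkynes, `C#CC1OCCO1` or `C#CCC(=O)OC`, and the reaction of the first of these is drawn as `COC(=O)[C:3](C)=[N+:5]=[N-:7].C1COC([C:4]#[CH:8])O1>>COC(=O)[C@@:3]1(C)[N:5]=[N:7][C:4](C2OCCO2)=[CH:8]1`. Two bonds form, C3-C8 and N7-C4, and close a ring of five atoms. C8 carries only its hydrogen. C4 carries the one group that differs: the 1,3-dioxolan-2-yl group in one member and the (methoxycarbonyl)methyl group in the other. This group sits directly on an atom that gains a bond. In the first member the atom joined to C4 is an acetal carbon with two oxygens, and in the second it is a methylene carbon that carries the ester group.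

The forecaster reasoned that the acetal carbon would pull electron density more strongly than the methylene carbon with its ester. A stronger pull should lower the empty orbital of the alkyne and make C8 a slightly better acceptor for C3. The forecaster expected the 1,3-dioxolan-2-yl member to have the lower barrier, and it guessed the gap between the two barriers.

Unless something else is named, an energy here is an electronic energy at ωB97M-V/def2-TZVP on geometries from B3LYP-D3(BJ)/def2-SVP in the gas phase and a barrier is counted from the complex of the two partners. As to the order of the two members, the blind forecast that the 1,3-dioxolan-2-yl member would have the lower barrier holds: the barrier in electronic energy above the complex of the two partners at ωB97M-V/def2-TZVP//B3LYP-D3(BJ)/def2-SVP in the gas phase for the (methoxycarbonyl)methyl member, 22.1 kcal/mol, is higher than that for the 1,3-dioxolan-2-yl member, 20.9 kcal/mol. The blind forecast of 1.0 kcal/mol for the gap by which the 1,3-dioxolan-2-yl member would lie below the other, both barriers taken in electronic energy above the complex of the two partners at ωB97M-V/def2-TZVP//B3LYP-D3(BJ)/def2-SVP in the gas phase, came out 0.2 kcal/mol too small, which counts as a hit. In the calculation, the barrier in electronic energy above the complex of the two partners at ωB97M-V/def2-TZVP//B3LYP-D3(BJ)/def2-SVP in the gas phase of the 1,3-dioxolan-2-yl member lies 1.2 kcal/mol below that of the (methoxycarbonyl)methyl member.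

Each member now has its transition state to examine. In each one the reacting atoms form a ring of five atoms, and the carbonyl group on C3 stands s-trans. The bond orders are of Wiberg's kind, in the IAO basis and the charges are IAO charges, at B3LYP-D3(BJ)/def2-SVP. The transition state is early in both members. The forming bonds are the next question, N7-C4 at the carbon with the varied group and C3-C8 at its neighbour. The two members are about the same in the C3-C8 distance, the N7-C4 distance, the charge on C3, the charge on N7 and the charge on C8, all at the transition state. Attention then turns to C4 itself, the atom that carries the varied group. The charge on C4 at the transition state of the 1,3-dioxolan-2-yl member, -0.10 e, is more negative than that at the transition state of the (methoxycarbonyl)methyl member, -0.05 e.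

Next comes the far end of the path, the ring products. The reaction energy in electronic energy between the minima at the two ends of the path at ωB97M-V/def2-TZVP//B3LYP-D3(BJ)/def2-SVP in the gas phase for the (methoxycarbonyl)methyl member, -44.9 kcal/mol, is higher than that for the 1,3-dioxolan-2-yl member, -46.4 kcal/mol. One further pair of barriers remains. The 1,3-dioxolan-2-yl member has a barrier of 20.2 kcal/mol in electronic energy above the complex of the two partners at B3LYP-D3(BJ)/def2-SVP in the gas phase for the 1,3-dioxolan-2-yl member. The (methoxycarbonyl)methyl member has a barrier of 21.4 kcal/mol in electronic energy above the complex of the two partners at B3LYP-D3(BJ)/def2-SVP in the gas phase for the (methoxycarbonyl)methyl member.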